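At the reactant end of the path, before any bond has started to change, two separate molecules are present. The step as drawn is `[CH:9]#[N+:3][NH-:2].CCO[C:7]#[CH:6]>>CCO[c:7]1[cH:9][n:3][nH:2][cH:6]1`. The step drawn here, read from left to right, is a 1,3-dipolar cycloaddition of a nitrile imine to an alkyne.

The nitrile imine is `[CH:9]#[N+:3][NH-:2]`, an open chain of three heavy atoms. C9, at one end of the chain, carries one hydrogen and a triple bond to N3. N3 has the formal positive charge and a single bond to N2. N2, at the other end, carries one hydrogen and the formal negative charge. Each end of this chain therefore bears a hydrogen as its sole substituent. The alkyne is `CCO[C:7]#[CH:6]`. C7 and C6 share its triple bond. C7 bears the ethoxy group through the oxygen atom, so that oxygen sits directly on a reacting atom. C6 is the terminal carbon of the alkyne and carries one hydrogen. The product is `CCO[c:7]1[cH:9][n:3][nH:2][cH:6]1`, a five-membered ring with the ethoxy group on one of its carbons.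

Two bonds form in this step, C9-C7 and N2-C6. Each of them joins one end of the nitrile imine to one end of the alkyne. C9, with its hydrogen, becomes bonded to C7, the carbon that bears the ethoxy group. N2, with its hydrogen, becomes bonded to C6, the carbon that bears a hydrogen. No bond breaks as drawn: each hydrogen remains on its atom, the nitrogen-nitrogen bond remains, and the ethoxy group remains whole. C9-N3 and C7-C6, both triple on the left of the reaction, are ring bonds on the right. Going round the ring of the product, the atoms run C7, C9, N3, N2, C6 and back to C7. The ethoxy-bearing C7 thus has C9 and C6 as its ring neighbours. N2 keeps its hydrogen and stands next to C6, while N3 carries no hydrogen and stands next to C9. The formal charges on N3 and N2 are absent from the product as drawn.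

A bond's progress is the share made of its change in Wiberg bond order from end to end of the path; the energies, electronic, in the gas phase, at B3LYP-D3(BJ)/def2-SVP, count from the complex of the two partners. The barrier comes to 11.5 kcal/mol, the reaction energy to -107.5 kcal/mol. The saddle point has C9-C7 at 2.25 Å (bond order 0.24) and N2-C6 at 2.55 Å (bond order 0.18). 16%: so far, on the mean, the two forming bonds have come at the saddle point; over 149 steps of the class, computed alike, the median is 15%, and the middle eight tenths run from 13% to 17%: this step lies at the upper edge of that span, within a point of its end. These steps split at their median reaction energy, -107.9 kcal/mol: the more downhill half has its saddle points at a median of 14%, the other half at 16%: 2 points apart, the more downhill half the less far along, but step by step the tie is weak (a correlation of +0.44 between reaction energy and progress; under +0.50): in this class the two halves do not part clearly; this step is of the less downhill half. Three classes computed alike, in the order of their median reaction energies, each with that median and with the median of how far the bonds have come at its saddle points: this step's own class, 149 steps: -107.9 kcal/mol, 15%; 415 steps of the kind a 1,3-dipolar cycloaddition of a nitrone to an alkene: -20.9 kcal/mol, 39%; 74 steps of the kind a loss of dinitrogen from a 2,5-disubstituted tetrazole to a nitrile imine: +20.4 kcal/mol, 68%. Within 2 points of the median of this step's class: there lie eight of ten or more of its steps, and so much a next step of the class has to allow for.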